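I start with the ring of five atoms in which the bonds change. Here is the step as drawn: `COC(=O)C[N+:1](=[CH2:2])[O-:8].COC(=O)[C:3]#[N:7]>>COC(=O)C[N:1]1[CH2:2][N:7]=[C:3](C(=O)OC)[O:8]1`. The step drawn here, read from left to right, is a 1,3-dipolar cycloaddition of a nitrone to a cyano group.

I read the labels. N1 carries the formal positive charge, and O8 carries the formal negative one. N1 also holds the methylene carbon C2 and a side chain with an ester group. C3 and N7 are the cyano group, and C3 bears a second ester group. Around the ring the atoms run N1, C2, N7, C3, O8, and then back to N1. Two bonds form: C2-N7 and O8-C3. C2-N1 drops to a single bond. N7-C3 is a triple bond in the reactant and a double bond in the product.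

So the structures are clear. What stays open is the height of the saddle point. How high is it? Which number do I call the barrier? How far does that number move when I change the kind of energy? How far does it move when I change the level?

I need a convention for the energies now. Unless something else is named, an energy here is an electronic energy at ωB97M-V/def2-TZVP on geometries from B3LYP-D3(BJ)/def2-SVP in the gas phase and a barrier is counted from the separated molecules. On that footing I write down a 6.5 kcal/mol barrier above the separated molecules, in electronic energy at ωB97M-V/def2-TZVP//B3LYP-D3(BJ)/def2-SVP in the gas phase.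

Now I walk through the kinds of energy, one at a time. Zero-point energy is the vibrational energy that a molecule keeps even in its ground state. Adding it, I have an 8.2 kcal/mol barrier above the separated molecules, in electronic energy with zero-point energy at ωB97M-V/def2-TZVP//B3LYP-D3(BJ)/def2-SVP in the gas phase. Enthalpy is my next stop. I note a 7.6 kcal/mol barrier above the separated molecules, in enthalpy at ωB97M-V/def2-TZVP//B3LYP-D3(BJ)/def2-SVP in the gas phase. Then comes free energy. I note a 21.6 kcal/mol barrier above the separated molecules, in free energy (harmonic, 1 atm) at ωB97M-V/def2-TZVP//B3LYP-D3(BJ)/def2-SVP in the gas phase. I also want that step as a shift at the geometry's own level. The barrier, counted from the separated molecules, rises by 15.1 kcal/mol when free energy (harmonic, 1 atm) takes the place of electronic energy at B3LYP-D3(BJ)/def2-SVP in the gas phase.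

Now the low modes. Their treatment gives a 22.3 kcal/mol barrier above the separated molecules, in free energy (low modes after Grimme, 1 atm) at ωB97M-V/def2-TZVP//B3LYP-D3(BJ)/def2-SVP in the gas phase. The standard state comes next. With harmonic modes I get a 19.7 kcal/mol barrier above the separated molecules, in free energy (harmonic, 1 M) at ωB97M-V/def2-TZVP//B3LYP-D3(BJ)/def2-SVP in the gas phase. With the low modes treated as before, I get a 20.4 kcal/mol barrier above the separated molecules, in free energy (low modes after Grimme, 1 M) at ωB97M-V/def2-TZVP//B3LYP-D3(BJ)/def2-SVP in the gas phase.

That finishes the kinds. I keep the geometries and change only the level. On the geometries optimised at B3LYP-D3(BJ)/def2-SVP, the saddle point's and those of the minima on both sides, the barrier in electronic energy above the separated molecules in the gas phase comes to 2.2 kcal/mol at B3LYP-D3(BJ)/def2-SVP, 9.2 kcal/mol at B3LYP/6-31G(d), 4.9 kcal/mol at PBE0-D3(BJ)/def2-TZVP, 4.9 kcal/mol at ωB97X-D/def2-SVP and 6.5 kcal/mol at ωB97M-V/def2-TZVP. Three shifts remain to write down. I take them one by one. With B3LYP-D3(BJ)/def2-SVP as the reference, B3LYP/6-31G(d)//B3LYP-D3(BJ)/def2-SVP gives a barrier, counted from the separated molecules, that is 7.0 kcal/mol higher, in electronic energy in the gas phase. Now the second shift. With B3LYP-D3(BJ)/def2-SVP as the reference, PBE0-D3(BJ)/def2-TZVP//B3LYP-D3(BJ)/def2-SVP gives a barrier, counted from the separated molecules, that is 2.7 kcal/mol higher, in electronic energy in the gas phase. Then the third. With B3LYP-D3(BJ)/def2-SVP as the reference, ωB97X-D/def2-SVP//B3LYP-D3(BJ)/def2-SVP gives a barrier, counted from the separated molecules, that is 2.7 kcal/mol higher, in electronic energy in the gas phase.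

Where does the step lead? It has a reaction energy that comes to -21.0 kcal/mol between the minima at the two ends of the path, in electronic energy at B3LYP-D3(BJ)/def2-SVP in the gas phase. It also has a reaction energy that comes to -24.2 kcal/mol between the minima at the two ends of the path, in electronic energy at ωB97M-V/def2-TZVP//B3LYP-D3(BJ)/def2-SVP in the gas phase.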